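`[CoH:3]<-1(<-[C-]#[O+])(<-[C-]#[O+])(<-[CH:2](Cn2c(=O)n(c3nc(-c4ccc(cc4N)Cl)[nH]c3c2=O)C)=[CH2:4]1)<-[P:5](C)(C)C`

On both sides of the step the xanthine ring system keeps its amino-chlorophenyl group, a methylene group ties that ring system to C2, and C2 keeps its hold on Co3. The step runs as follows: `[CoH:3]<-1(<-[C-]#[O+])(<-[C-]#[O+])(<-[CH:2](Cn2c(=O)n(c3nc(-c4ccc(cc4N)Cl)[nH]c3c2=O)C)=[CH2:4]1)<-[P:5](C)(C)C>>[Co:3]([C@@H:2]([CH3:4])Cn1c(=O)n(C)c2nc([nH]c2c1=O)-c1ccc(Cl)cc1N)(<-[C-]#[O+])(<-[P:5](C)(C)C)<-[C-]#[O+]`

What happens here is a hydride shift from cobalt to the end carbon of a bound alkene. In the starting complex Co3 holds trimethylphosphine and two carbon monoxide ligands. The origin of both geometries and energies is a neural network potential named OrbMol v2; OrbMol v2 imitates ωB97M-V/def2-TZVPD, and a small network trained at that level on like steps corrected energies and geometries alike. C4-H3 forms while Co3-H3 and Co3-C4 turn into an agostic contact. At the end H3 and C4 are held by Co3 in an agostic contact, which the drawing does not show. On Co3, P5 starts opposite H3, and at the end it stands beside H3. The alkene starts turned across the bond from Co3 to H3 and must line up on the way.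

The forecaster was given the drawing, the kind of step, the method and a note on the starting form, but no number. The forecaster read the start as a crowded metal hydride with a side-on alkene and judged that the alkyl product lost electrons at the metal, repaid only by a weak agostic contact from a neighbouring carbon-hydrogen bond or a loose contact from the nearby ring carbonyl. It reasoned that the strongly donating phosphine opposite H3 made H3 fairly hydridic and its bond to Co3 somewhat labile, while the carbonyls withdrew electron density and kept the metal receptive. It expected the turning of the alkene and the distortion of the ligand sphere to add to the barrier, yet judged hydride migration on cobalt usually easy. It then raised its barrier slightly, reasoning that the branched direction put the bulky heterocyclic arm on the carbon that stayed on the metal and that the phosphine added crowding. It judged that the new carbon-hydrogen and metal-carbon bonds roughly offset the lost metal-hydrogen bond and alkene hold, with unsaturation and secondary alkyl crowding tipping the balance slightly uphill. The forecaster expected a compact, three-centred saddle point, fairly early for a step this near thermoneutral, with H3 still near Co3 and the forming bond to C4 still long.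

Barriers are counted from the starting minimum, in gas-phase electronic energy. The step has an activation barrier of 7.8 kcal/mol. The barrier comes from a single initial conformer. The guess for the barrier, 11.0 kcal/mol, ended up 3.2 kcal/mol too high. Counted from the start, the final form is 1.1 kcal/mol higher, which leaves a return barrier of 6.7 kcal/mol. The guess for end minus start, 2.0 kcal/mol, ended up 0.9 kcal/mol too high.

At the transition state C4-H3 is 1.66 Å, in the second minimum 1.16 Å. On C4-H3 in the transition state the forecaster gave 1.72 Å, which is 0.06 Å too long. Co3-H3 passes from 1.46 Å in the first minimum to 1.49 Å at the saddle and to 1.75 Å in the second minimum. On Co3-H3 at the saddle point the forecaster offered 1.53 Å, which is 0.04 Å too long. Co3-C4 is 2.05 Å in the first minimum, 2.11 Å at the saddle point and 2.21 Å in the second minimum. C2-C4 is 1.40 Å in the first minimum, 1.40 Å at the transition state and 1.50 Å in the second minimum, and Co3-C2 goes from 2.06 Å at the saddle point to 1.95 Å in the second minimum. The angle C2-Co3-H3 measures 88° at the saddle, and at the transition state the angle Co3-H3-C4 comes to 84°. In the first minimum Co3-P5 is 2.22 Å, at the transition state 2.18 Å, in the second minimum 2.19 Å.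

The complex was computed as a singlet throughout. One arrangement of the ligands was computed, and no other reactive group of the molecule was tested. Electronic energies hold no zero-point energy, and a hydrogen moves in this step. Which carbon ends on cobalt was set by the drawing and not found by the calculation.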